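At the reactant end of the path, before any bond has started to change, there is one molecule and nothing else, and the whole step reads `CO[C@@:5]1(C)[CH:3]=[CH:4][CH2:6]1>>CO/[C:5](C)=[CH:3]/[CH:4]=[CH2:6]`.

The step drawn here, read from left to right, is an electrocyclic ring opening of a cyclobutene.

The reactant, `CO[C@@:5]1(C)[CH:3]=[CH:4][CH2:6]1`, holds a ring of four carbon atoms, which run C5, C3, C4, C6 around the ring and back to C5. C3 and C4 share the one double bond of the ring, and each of them carries one hydrogen. C6 is a methylene carbon, bonded to C4 on one side and to C5 on the other. C5 carries no hydrogen. Besides its two ring bonds it holds a methoxy group, through the oxygen, and a methyl group, and with these four different neighbours it is a stereocentre, as the drawing marks it.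

Both groups therefore stand on the same reacting atom, C5, which is also next to the double bond through C3. The opposite end of the breaking bond, C6, bears hydrogens alone.

Four bonds change, all of them among the four ring carbons. C5-C6 breaks, and this is the one bond that is lost outright. C5-C3 rises to a double bond. C4-C6 rises to a double bond. C3-C4 drops to a single bond. The step makes no bond between atoms that were unbonded in the reactant, and no hydrogen moves. The methoxy and methyl groups stay on C5 throughout.

The product, `[CH2:6]=[CH:4]/[CH:3]=[C:5](\C)OC`, has the same atoms as the reactant, so the step is an isomerisation: one molecule goes in and one comes out. The four carbons now form an open chain, C5, C3, C4, C6, with a double bond at each end and a single bond in the middle, which makes it a conjugated diene. C6 is the terminal methylene group of that chain. C5 is the other terminus, where the methoxy and methyl groups sit on a doubly bonded carbon, and it is no longer a stereocentre. The double bond C5-C3 is drawn with a defined arrangement: the methoxy group stands trans to C4 and the methyl group cis to it.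

At B3LYP-D3(BJ)/def2-SVP in the gas phase: electronic energies, counted from the minimum at the reactant end of the path; a bond's progress is the share made of its change in Wiberg bond order between the path's two ends.

The step has a barrier of 26.5 kcal/mol and a reaction energy of -15.3 kcal/mol.

The saddle point in numbers: C5-C6 2.17 Å (bond order 0.51).

At the saddle point the breaking bond has come 51% of its way; its class, 210 steps computed alike, has a median of 45%, with eight of ten from 41% to 49%: this step lies over the upper end of that span.

Of these steps the half with a reaction energy of -9.5 kcal/mol or under has its saddle points at a median of 46%, the other half at 43%: 3 points apart, the more downhill half the further along, but step by step no tie bears it out (a correlation of +0.08 between reaction energy and progress): in this class the two halves do not part clearly; this step is of the more downhill half.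

Three classes, computed alike and ordered by their median reaction energies, each with that median and, behind it, the median of how far the bonds have come at its saddle points: 1,461 steps of the kind a 1,3-dipolar cycloaddition of a nitrile oxide to an alkene: -34.6 kcal/mol, 26%; 2,117 steps of the kind a Claisen-type [3,3]-sigmatropic rearrangement of an allyl vinyl or allyl aryl ether, sulfide or amine: -16.3 kcal/mol, 44%; this step's own class, 210 steps: -9.5 kcal/mol, 45%.

A next step of this step's class has 4 points to allow for around the class's median: eight of ten or more of its steps keep within that. At the more reliable ωB97M-V/def2-TZVP the median reaction energy for the 1,3-dipolar cycloaddition of a nitrile oxide to an alkene would be about -45 kcal/mol in place of -34.6 kcal/mol.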